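Two bonds have to break in `CC(C)(C)[n:4]1[n:9][cH:1][n:7][n:5]1>>CC(C)(C)[N-:4][N+:9]#[CH:1].[N:7]#[N:5]`: C1-N7 and N4-N5, and the drawing shows no new bond between atoms that were unbonded in the ring.

The step drawn here, read from left to right, is a loss of dinitrogen from a 2-substituted tetrazole to a nitrile imine.

The reactant `CC(C)(C)[n:4]1[n:9][cH:1][n:7][n:5]1` is a five-membered ring of one carbon and four nitrogens, running N4, N9, C1, N7, N5 and back to N4. It carries no formal charge. Breaking C1-N7 and N4-N5 takes N5 and N7 out of the ring as a pair, and that pair is the dinitrogen molecule `[N:7]#[N:5]`, with a triple bond between N5 and N7. The other three ring atoms make up the open chain `[CH:1]#[N+:9][N-:4]C(C)(C)C`, in which C1-N9 is drawn as a triple bond. In that chain N9 has a formal positive charge and N4 a formal negative charge. Of the atoms at the two broken bonds, C1 bears a hydrogen and N4 bears the tert-butyl group.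

Both reaction energies are differences between the separate, relaxed molecules of the two sides, product side less reactant side; in this class one molecule becomes two; the geometries, the harmonic frequencies and the energies all come from one level, B3LYP-D3(BJ)/def2-SVP in the gas phase. This step's reaction energy is 26.6 kcal/mol in electronic energy and 20.6 kcal/mol with zero-point energy: a correction of -6.0 kcal/mol. The correction is a change in zero-point energy, the energy that every vibration keeps even at absolute zero: two molecules made from one have fewer vibrations together than the one had. Over all 8,144 computed steps in which one molecule becomes two, whatever their class, none larger than 24 non-hydrogen atoms, the corrections have their median at -3.8 kcal/mol; -5.0 kcal/mol to -2.4 kcal/mol holds four in five; so a step of no known class is estimated by its electronic reaction energy less 3.8 kcal/mol, with 1.4 kcal/mol as the margin. For the 274 steps counted in this class alone the correction has a median of -5.2 kcal/mol and spans -5.4 kcal/mol to -4.8 kcal/mol in four cases of five; this step's own correction lies under that range. With the class known, take 5.2 kcal/mol off a further step's electronic reaction energy to get the one with zero-point energy, with a margin of 0.4 kcal/mol (how far that range reaches from its median); what the margin covers is the correction's spread, not the error of a reaction energy. On this step the coarser rule gives 22.8 kcal/mol against 20.6 kcal/mol computed: 2.2 kcal/mol apart, outside the coarser rule's margin of 1.4 kcal/mol. The class's rule on this step: 26.6 kcal/mol less 5.2 kcal/mol gives 21.4 kcal/mol, 0.8 kcal/mol from the computed 20.6 kcal/mol, outside the class's margin of 0.4 kcal/mol; the nearer estimate is the class's.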